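The trimethylsilyl member is `C[Si](C)(C)[N:7]=[N+:6]=[N-:3].C/[CH:4]=[CH:5]/C=O>>C[Si](C)(C)[N:7]1[N:6]=[N:3][C@H:5](C=O)[C@H:4]1C`, and the 4-cyanophenyl member is `N#Cc1ccc([N:7]=[N+:6]=[N-:3])cc1.C/[CH:4]=[CH:5]/C=O>>C[C@@H:4]1[N:7](c2ccc(C#N)cc2)[N:6]=[N:3][C@H:5]1C=O`. As drawn, from left to right, either reaction is a 1,3-dipolar cycloaddition of an azide to an alkene.

The single change between the two structures is the group on N7: the trimethylsilyl member has a silicon atom bearing three methyl groups there, and the 4-cyanophenyl member has a benzene ring, bonded to N7 through one ring carbon, with a cyano group on the ring carbon opposite. The rest of each azide is the same: a chain of three nitrogens, with N7 joined to N6 and N6 joined to N3, a positive formal charge on N6 and a negative one on N3. The partner in both members is the same small aldehyde, with a trans double bond between C4 and C5; C4 bears a methyl group and C5 bears the aldehyde group.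

In both members two bonds form, N7-C4 and N3-C5, and no bond breaks as drawn. C4-C5 drops to a single bond, and N7-N6 drops to a single bond. The changed group stands directly on a reacting atom: N7 is the nitrogen that forms N7-C4. Each product is a ring of five atoms, N7, N6, N3, C5 and C4, with a double bond between N6 and N3. It carries the methyl group on C4, the aldehyde group on C5 and, on N7, the group that names its member.

The barriers are given at B3LYP-D3(BJ)/def2-SVP, in the gas phase, all of them; gaps of 1.0 kcal/mol or less are left uncalled; each structure is optimised at B3LYP-D3(BJ)/def2-SVP, and the harmonic frequencies are computed on it at the same level; either member's barrier starts from the separated molecules; the free energies are for 298.15 K, each molecule taken as an ideal gas at 1 atm; the free energy, unlike the electronic energy, counts that two separate molecules give up free motion to reach one saddle point. In electronic energy one finds a barrier of 12.7 kcal/mol for the trimethylsilyl member and of 12.0 kcal/mol for the 4-cyanophenyl member: the two lie 0.7 kcal/mol apart, too close to call. In free energy the barrier is 28.0 kcal/mol for the trimethylsilyl member and 25.7 kcal/mol for the 4-cyanophenyl member: the 4-cyanophenyl member has the lower barrier, by 2.3 kcal/mol. With the change of the kind of energy the trimethylsilyl member's barrier moves by +15.3 kcal/mol and the 4-cyanophenyl member's by +13.7 kcal/mol; with its sign, as the 4-cyanophenyl member's barrier less the trimethylsilyl member's, the gap reads -0.7 kcal/mol and then -2.3 kcal/mol: a move of 1.6 kcal/mol. Among 837 counted pairs that 758 reactions of the class form, a barrier's move has a median size of 13.8 kcal/mol, a gap's move one of 0.5 kcal/mol, and eight of ten gaps move by no more than 1.0 kcal/mol; 487 of the pairs have a gap that is called in electronic energy: in free energy the order is kept in 389 of these, turned round in none and too close to call in 98; this pair is among those counted. Turning to a further pair of the class, what the gap is in electronic energy serves as the estimate in free energy, and eight of ten stay within 1.0 kcal/mol of that; a barrier by itself moves by 13.8 kcal/mol in the median, at least twice as far as a gap (0.5 kcal/mol); none of these numbers says how accurate the harmonic treatment is. The gap of this pair moves by 1.6 kcal/mol, which lies beyond the 1.0 kcal/mol that covers eight cases of ten; the order of the two is too close to call in electronic energy and called in free energy, with the 4-cyanophenyl member the lower.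

How often such an estimate holds was counted on some computed cases of the class; for further cases it may hold less often.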